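Student: How high is the barrier for splitting `C=[C:6](/[C:2](C)=[CH:3]\C)[CH:5](O)[OH:9]` into `O=CO` and `C=C=C(C)CC`, and what does the saddle point look like?

The forecaster pictured a ring of six reacting atoms as soon as it saw the structures. Let me lay out the drawn change before I go on with that reasoning. In the reactant H9 sits on O9, O9 on C5, and C5 on C6. In the products the former H9 sits on C3. Between the two pictures C3-H9 forms, O9-H9 breaks and C5-C6 breaks. Around them C5-O9 rises to a double bond, C6-C2 rises to a double bond, and C2-C3 drops to a single bond. With labels the whole change is `C=[C:6](/[C:2](C)=[CH:3]\C)[CH:5](O)[OH:9]>>O[CH:5]=[O:9].C=[C:6]=[C:2](C)[CH2:3]C`.

Now the forecast, made from the structures alone. The forecaster reasoned that the new carbon-oxygen double bond would be the driving force. It thought that giving up the conjugated diene for a cumulated pair of double bonds would work against that. The forecaster argued that the second hydroxyl group on C5 should steady the positive character growing on that carbon as C5-C6 lengthens. For the barrier, the forecaster reasoned that an oxygen-hydrogen bond and a carbon-carbon single bond would both have to be loosened at once. It thought that the cumulated product would offer no special help, so it expected a barrier above what fragmentations of this kind to ordinary alkenes would need. For the geometry, the forecaster pictured the hydrogen about evenly shared between oxygen and carbon. It expected C5-C6 to be clearly stretched but the fragments not yet apart. From that balance the forecaster judged that the transition state would be central.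

Bond orders (Wiberg, IAO basis) and IAO charges are ours, at B3LYP-D3(BJ)/def2-SVP on the geometries of the RGD1 data set. The saddle point and the energies are that set's own: electronic energies at B3LYP-D3/TZVP in the gas phase, each side as the set optimised it, each molecule on its own. The set assigned the saddle point to this reaction with a trained classifier, and it reports no path followed from it at a DFT level.

Take the hydrogen to begin with. The optimised saddle point has C3-H9 measuring 1.26 Å at the transition state, and the forecast of 1.40 Å for C3-H9 was 0.14 Å too long, which counts as a hit. On its other side stands O9-H9 measuring 1.40 Å. Next comes the carbon-carbon bond that must go. The same structure shows C5-C6 measuring 1.91 Å. On that distance: the forecast of 2.15 Å for C5-C6 was 0.24 Å too long.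

Lengths alone do not tell how much bonding is left, and that is what the bond orders are for. The computed values are C3-H9 with a bond order of 0.53, O9-H9 with a bond order of 0.31 and C5-C6 with a bond order of 0.53. The three bonds that only change their order stand between single and double: C5-O9 with a bond order of 1.36, C6-C2 with a bond order of 1.33 and C2-C3 with a bond order of 1.28. On how far each forming or breaking bond has come: C3-H9 has made 57% of its change in bond order, O9-H9 has made 63% of its change in bond order, and C5-C6 has made 44% of its change in bond order. O9-H9 is further along than C5-C6 at the transition state. On average the three forming and breaking bonds stand at 55% of their change in bond order at the transition state, and the six changes carry a synchronicity of 0.90 at the transition state. As to where the saddle point stands between the two sides, the blind forecast that the transition state would be central holds: this is a central transition state.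

That leaves your question about energy. Comparing the two sides, the calculation finds a reaction energy of 11.0 kcal/mol. For the way back there is a reverse barrier of 31.0 kcal/mol above the separate products. In the forward direction the data set has a 41.9 kcal/mol barrier above the reactant; the blind forecast of 38.0 kcal/mol for the barrier was 3.9 kcal/mol too low.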